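The starting material `[H]/N=[C:8]1\[O:6][C@H:1](C)[C@@H:3]1N` is a four-membered ring made of C8, O6, C1 and C3. C1 carries a methyl group and is bonded to the ring oxygen O6. C3 carries an amino group and sits next to C8, the carbon with the exocyclic imine nitrogen. The products are `C[CH:1]=[O:6]` and `N=[C:8]=[CH:3]N`, so the ring is cut across. C1-C3 breaks and O6-C8 breaks. C1-O6 rises to a double bond, and C8-C3 rises to a double bond.

What would one expect from the drawing alone? The forecaster reasoned that a ring splitting of this kind would go through a single transition state with no intermediate, as one continuous stage, though with the two breaking bonds out of step. It reasoned that stretching C1-C3 would put positive character on C1, and that the ring oxygen and the methyl group should stabilize it there. The matching negative character on C3 was mistakenly expected to spread onto the neighbouring imine carbon; conjugation would instead carry it onto the imine nitrogen. Opening O6-C8 to begin with would, the forecaster thought, leave an alkoxide and a poorly supported cation on C8, though it was probably wrong about the poor support, since the imine nitrogen's lone pair can stabilize that cation as a nitrilium ion. The forecaster concluded that C1-C3 would go ahead of O6-C8. It expected the release of the small ring to help with the cost, but it held that breaking two single bonds should still keep the barrier up. The forecaster argued that the saddle point should lie past the middle of the path, since the breaking of one bond would have to go a long way before the other lets go.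

Now the calculation, with two conventions set down beforehand. On the energies: what follows is electronic energy at B3LYP-D3(BJ)/def2-SVP in the gas phase wherever nothing else is named, with each barrier counted from the minimum at the reactant end of the path. On the bonds: by bond order is meant the Wiberg bond order in the IAO basis.

The place to look near the start is the pair of ring bonds that have to go: at 25% of the stretch of the path in which the bonds change the energy at B3LYP-D3(BJ)/def2-SVP is 26.5 kcal/mol, with C1-C3 at 1.90 Å (bond order 0.70), O6-C8 at 1.38 Å (0.97).

Next, look at the same two bonds at the top of the path and compare the lengths for yourself: at 76% of that stretch the energy is 52.2 kcal/mol, with C1-C3 at 2.53 Å (bond order 0.21), O6-C8 at 1.74 Å (0.49). That point is the saddle point, and this level gives a barrier of 52.2 kcal/mol in electronic energy above the minimum at the reactant end of the path at B3LYP-D3(BJ)/def2-SVP in the gas phase; a single-point energy on the same geometry gives a barrier of 60.6 kcal/mol in electronic energy above the minimum at the reactant end of the path at ωB97M-V/def2-TZVP//B3LYP-D3(BJ)/def2-SVP in the gas phase.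

On the height: the blind forecast of 35.0 kcal/mol for the barrier in electronic energy above the minimum at the reactant end of the path at B3LYP-D3(BJ)/def2-SVP in the gas phase came out 17.2 kcal/mol too low. On the location of the saddle point: the blind forecast that the transition state would be late holds: the saddle point is late. On the sequence of the two breaking bonds: the forecast that C1-C3 would change before O6-C8 along the path holds: along the path O6-C8 lags behind C1-C3. On the course of the path as a whole: the forecast that the path would run in one stage does not hold: the path runs in two stages through a single transition state, with no minimum between them.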